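`C1C[N+:5]([O-:6])=[CH:3]C1.CO/[CH:2]=[CH:8]/C`

Five atoms make up the ring in which the bonds change: O6, N5 and C3 of `C1C[N+:5]([O-:6])=[CH:3]C1`, and C2 and C8 of `CO/[CH:2]=[CH:8]/C`. C2 carries the methoxy group and C8 carries the methyl group. What has to be known before anything else is which alkene carbon meets which end of the dipole. There are two answers. In one, C3-C8 and O6-C2 form, as drawn in `C1C[N+:5]([O-:6])=[CH:3]C1.CO/[CH:2]=[CH:8]/C>>CO[C@H:2]1[O:6][N:5]2CCC[C@@H:3]2[C@@H:8]1C`. In the other, C3-C2 and O6-C8 form, as drawn in `C1C[N+:5]([O-:6])=[CH:3]C1.CO/[CH:2]=[CH:8]/C>>CO[C@H:2]1[C@H:3]2CCC[N:5]2[O:6][C@@H:8]1C`. In both, C3-N5 drops to a single bond and C8-C2 drops to a single bond.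

Each of these two orientations then goes by two names, endo and exo, with methyl as the reference group. That leaves four paths from the same starting structures. The endo methyl-bearing carbon at carbon path closes to `CO[C@H]1ON2CCC[C@@H]2[C@@H]1C`, the exo methyl-bearing carbon at oxygen path to `CO[C@H]1[C@H]2CCCN2O[C@@H]1C`, the exo methyl-bearing carbon at carbon path to `CO[C@H]1ON2CCC[C@H]2[C@@H]1C` and the endo methyl-bearing carbon at oxygen path to `CO[C@@H]1[C@@H](C)ON2CCC[C@@H]12`.

The drawings leave several things open. How far have the new bonds come at each transition state? How high is each barrier? Do endo and exo differ at all within an orientation? And what, at the transition states, tells the orientations apart?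

Talk of how far a bond has come needs a definition: the bond orders are of Wiberg's kind, in the IAO basis and the charges are IAO charges, at B3LYP-D3(BJ)/def2-SVP. With that in hand, the two forming bonds have made 39% of their change in bond order on average at the transition state of the endo methyl-bearing carbon at carbon path, and the two forming bonds have made 38% of their change in bond order on average at the transition state of the exo methyl-bearing carbon at carbon path. For the two paths that join the methyl-bearing carbon to oxygen, the two forming bonds have made 40% of their change in bond order on average at the transition state of the exo methyl-bearing carbon at oxygen path, and the two forming bonds have made 44% of their change in bond order on average at the transition state of the endo methyl-bearing carbon at oxygen path.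

Progress is one question and height another, and height needs a convention. The level is ωB97M-V/def2-TZVP//B3LYP-D3(BJ)/def2-SVP in the gas phase, the energies are given in electronic energy and a barrier is counted from the separated molecules, unless something else is named. With the convention fixed, the four paths can stand side by side. In rising order of the barrier in electronic energy above the separated molecules at ωB97M-V/def2-TZVP//B3LYP-D3(BJ)/def2-SVP in the gas phase: the endo methyl-bearing carbon at carbon path, 12.5 kcal/mol, and the exo methyl-bearing carbon at carbon path, 12.5 kcal/mol, about the same; the exo methyl-bearing carbon at oxygen path, 15.0 kcal/mol; the endo methyl-bearing carbon at oxygen path, 19.7 kcal/mol.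

How firm is the distinction inside the carbon-at-carbon pair? The barrier in electronic energy above the separated molecules at ωB97M-V/def2-TZVP//B3LYP-D3(BJ)/def2-SVP in the gas phase of the exo methyl-bearing carbon at carbon path and that of the endo methyl-bearing carbon at carbon path lie 0.0 kcal/mol apart, which counts as about the same. On that gap, the exo methyl-bearing carbon at carbon path and the endo methyl-bearing carbon at carbon path lie too close to name a winner. And what separates the two exo paths? The barrier in electronic energy above the separated molecules at ωB97M-V/def2-TZVP//B3LYP-D3(BJ)/def2-SVP in the gas phase of the exo methyl-bearing carbon at oxygen path lies 2.5 kcal/mol above that of the exo methyl-bearing carbon at carbon path. The remaining endo path still needs placing: the barrier in electronic energy above the separated molecules at ωB97M-V/def2-TZVP//B3LYP-D3(BJ)/def2-SVP in the gas phase of the endo methyl-bearing carbon at oxygen path lies 7.2 kcal/mol above that of the exo methyl-bearing carbon at carbon path.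

What separates the transition states themselves? Position along the path is one thing to ask about. The transition state of the endo methyl-bearing carbon at carbon path is early, and the transition state of the exo methyl-bearing carbon at carbon path is early. In the other orientation, the transition state of the exo methyl-bearing carbon at oxygen path is central, and the transition state of the endo methyl-bearing carbon at oxygen path is central. Are the two forming bonds in balance at each transition state? In rising order of the synchronicity at the transition state: the endo methyl-bearing carbon at carbon path, 0.85, and the exo methyl-bearing carbon at carbon path, 0.86, about the same; the endo methyl-bearing carbon at oxygen path, 0.94, and the exo methyl-bearing carbon at oxygen path, 0.94, about the same.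

The alkene carbons deserve a look, path by path. The calculation has -0.20 e on C8 at the transition state of the endo methyl-bearing carbon at carbon path and 0.13 e on C2. Beside these stand -0.20 e on C8 at the transition state of the exo methyl-bearing carbon at carbon path and 0.12 e on C2. Next come 0.00 e on C2 at the transition state of the exo methyl-bearing carbon at oxygen path and -0.09 e on C8. The fourth path shows 0.02 e on C2 at the transition state of the endo methyl-bearing carbon at oxygen path and -0.10 e on C8.

O6 bears the negative formal charge in the drawn `[O-:6][N+:5]1=[CH:3]CCC1`. What charge does O6 carry at each transition state? In rising order of the charge on O6 at the transition state: the endo methyl-bearing carbon at carbon path, -0.49 e, and the exo methyl-bearing carbon at carbon path, -0.47 e, about the same; the endo methyl-bearing carbon at oxygen path, -0.43 e, and the exo methyl-bearing carbon at oxygen path, -0.43 e, about the same. Does the charge on O6 go along with the barrier here?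

Among the four paths, in every pair that differs in both, the lower barrier in electronic energy above the separated molecules at ωB97M-V/def2-TZVP//B3LYP-D3(BJ)/def2-SVP in the gas phase goes with the more negative charge on O6 at the transition state; in one further pair the barrier differs though that charge does not.

Now the reaction energies. In rising order of the reaction energy in electronic energy between the separate, relaxed molecules of the two sides at ωB97M-V/def2-TZVP//B3LYP-D3(BJ)/def2-SVP in the gas phase: the exo methyl-bearing carbon at carbon path, -37.6 kcal/mol; the endo methyl-bearing carbon at carbon path, -36.3 kcal/mol; the exo methyl-bearing carbon at oxygen path, -31.0 kcal/mol, and the endo methyl-bearing carbon at oxygen path, -30.7 kcal/mol, about the same. Does the reaction energy go along with the barrier here?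

Among the four paths, in every pair that differs in both, the lower barrier in electronic energy above the separated molecules at ωB97M-V/def2-TZVP//B3LYP-D3(BJ)/def2-SVP in the gas phase goes with the lower reaction energy between the separate, relaxed molecules of the two sides; in one further pair the barrier differs though the reaction energy does not.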